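Look at the board with me: `C[n:4]1[n:2][n:5][c:8](-c2cccc(C(F)(F)F)c2)[n:9]1>>C[N-:4][N+:9]#[C:8]c1cccc(C(F)(F)F)c1.[N:2]#[N:5]`. The forecaster's first thought on seeing these structures was that the ring would simply come apart into two molecules. As drawn, from left to right, this step is a loss of dinitrogen from a 2,5-disubstituted tetrazole to a nitrile imine. Now read the drawing atom by atom, with no computer at hand. The ring has five atoms. N4 carries the methyl group, C8 carries the aryl ring with its trifluoromethyl group, and N9 stands between those two atoms. N2 and N5 bridge the other side of the ring. C8-N5 and N4-N2 break, N2 and N5 leave as dinitrogen, and N4, N9 and C8 remain as the nitrile imine.

What should such a step cost? The forecaster reasoned that splitting this ring in one motion should be costly with no new sigma bond formed. It reasoned that the triple bond of dinitrogen should pay back part of that cost. The forecaster expected the nitrile imine to be a high-energy species. The aryl group on C8 was thought to help by conjugating with the nitrile-imine carbon. The trifluoromethyl group was thought to be too remote to offer much. The methyl group on N4 was thought to give only weak help. The forecaster concluded with one figure for the barrier.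

And the geometry? The forecaster reasoned that an uphill step should place its transition state on the product side. Both breaking bonds should be stretched at that point, and the dinitrogen fragment should be close to its triple bond already. The forecaster expected C8-N5 to be the shorter of the two there, since it pictured the dipole developing at the methylated nitrogen end. It concluded that the transition state would be late.

Now to the calculation, and to the height of the climb. Unless something else is named, an energy here is a free energy (harmonic, 1 M) at ωB97M-V/def2-TZVP on geometries from B3LYP-D3(BJ)/def2-SVP in the gas phase, and a barrier is counted from the minimum at the reactant end of the path. For this step the calculation gives a 47.6 kcal/mol barrier in free energy (harmonic, 1 M) above the minimum at the reactant end of the path at ωB97M-V/def2-TZVP//B3LYP-D3(BJ)/def2-SVP in the gas phase. The blind forecast of 42.0 kcal/mol for the barrier in free energy (harmonic, 1 M) above the minimum at the reactant end of the path at ωB97M-V/def2-TZVP//B3LYP-D3(BJ)/def2-SVP in the gas phase was 5.6 kcal/mol too low. Beside that barrier stands a 17.8 kcal/mol reaction energy in free energy (harmonic, 1 M) between the minima at the two ends of the path at ωB97M-V/def2-TZVP//B3LYP-D3(BJ)/def2-SVP in the gas phase.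

What happens to the ring bonds? Take the bond at the aryl-bearing carbon: the optimised structures have C8-N5 at 1.36 Å at the reactant end of the path and C8-N5 at 1.83 Å at the transition state. The forecast of 2.05 Å for C8-N5 was 0.22 Å too long. Move across the ring and you find N4-N2 at 1.33 Å at the reactant end of the path and N4-N2 at 2.18 Å at the transition state. The forecast of 2.15 Å for N4-N2 was 0.03 Å too short, which counts as a hit.

What kind of saddle point is this? It has a single imaginary frequency of 406i cm-1, and the path runs in one stage. How does that motion divide between the two bonds? Of the stretching of the two breaking bonds in the imaginary mode, C8-N5 makes up 81%.

How far have the bonds come? By bond order is meant the Wiberg bond order in the IAO basis, by charge the IAO charge, at B3LYP-D3(BJ)/def2-SVP. At the saddle point you read C8-N5 with a bond order of 0.50 at the transition state and N4-N2 with a bond order of 0.32. Two of the bonds that stay show C8-N9 with a bond order of 1.84 and N2-N5 with a bond order of 2.54. Put as progress, C8-N5 has made 63% of its change in bond order, and N4-N2 has made 76% of its change in bond order. On average the two breaking bonds stand at 69% of their change in bond order. The blind forecast that the transition state would be late holds: the saddle point is late.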